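Question: for the step `C[CH:6](O)CC(N)[C:7](N)=[O:2]>>C[C:6]1(O)CC(N)[C:7]1(N)[OH:2]`, how high is the barrier, how long are the changing bonds at the saddle point, and what does the transition state look like, set against a forecast made from the structures alone?

The forecaster could see the two drawn structures, the list of bonds that change, the method and the medium. It could see no energy, no length and no bond order from the calculation. The reactant `C[CH:6](O)CC(N)[C:7](N)=[O:2]` is an open chain. At one end C6 carries a methyl group, a hydroxyl group and the hydrogen H6. At the other end stands a primary amide, with C7 as its carbonyl carbon and O2 as its oxygen. Between C6 and C7 lie a methylene group and a carbon that bears an amino group. In the product `C[C:6]1(O)CC(N)[C:7]1(N)[OH:2]` the chain has become a ring of four carbon atoms. C6-C7 forms and closes that ring. C6-H6 breaks, O2-H6 forms, and C7-O2 drops to a single bond. The hydrogen thus ends on the oxygen, and C7 ends with a hydroxyl and an amino group. The reacting atoms C6, C7, O2 and H6 make up a ring of four atoms at the transition state.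

From these structures the forecaster reasoned that a hydrogen shift coupled to carbon-carbon bond formation in so tight an array would have poor orbital overlap. It reasoned that the hydrogen would sit away from a straight line between the carbon it leaves and the oxygen it joins, so the barrier should be very large. The forecaster thought that the hydroxyl group on C6 would weaken the bond to H6 slightly. It thought that the amino group on C7 would make O2 a better acceptor of hydrogen and C7 a poorer electrophile, and that these effects would roughly cancel. The forecaster judged that the small, heavily substituted ring would make the step cost energy, so the transition state should lie on the product side. The new carbon-carbon bond was expected to be on its way to closing. The hydrogen was expected roughly midway but displaced toward oxygen.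

Now the calculation, beginning with the geometry. The carbon-carbon distance comes first: the optimised saddle point has C6-C7 at 2.51 Å at the transition state, and the finished ring bond is C6-C7 at 1.57 Å at the product end of the path. The blind forecast of 2.10 Å for C6-C7 at the transition state was 0.41 Å too short. The next distance is that of the bond to the migrating hydrogen, which starts as C6-H6 at 1.10 Å at the reactant end of the path and appears at the saddle point as C6-H6 at 1.99 Å at the transition state. On that length, the forecast of 1.45 Å for C6-H6 was 0.54 Å too short. The hydrogen's new partner is found with O2-H6 at 1.01 Å, beside O2-H6 at 0.97 Å at the product end of the path.

How far has each bond come? A word on definitions: the charges are IAO charges and the bond orders are of Wiberg's kind, in the IAO basis, at B3LYP-D3(BJ)/def2-SVP. For the hydrogen's old bond, C6-H6 has covered 86% of the way to its product bond order at the transition state, and for its new one, O2-H6 has covered 77% of the way to its product bond order. For the ring closure, C6-C7 has covered 23% of the way to its product bond order. Over all of them, the three forming and breaking bonds have made 62% of their change in bond order on average. As to where the saddle point lies, the blind forecast that the transition state would be late holds: this is a late transition state.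

What remains is the height. The convention is this: barriers are counted from the minimum at the reactant end of the path; unless something else is named they are given in electronic energy, in the gas phase, at M06-2X/def2-TZVP//B3LYP-D3(BJ)/def2-SVP. The energy change of the step is a 33.2 kcal/mol reaction energy in electronic energy between the minima at the two ends of the path at M06-2X/def2-TZVP//B3LYP-D3(BJ)/def2-SVP in the gas phase. Across the three methods, with the saddle point and the minima on both sides kept as optimised at B3LYP-D3(BJ)/def2-SVP, the barrier in electronic energy above the minimum at the reactant end of the path in the gas phase comes to 80.6 kcal/mol at B3LYP-D3(BJ)/def2-SVP, 82.5 kcal/mol at ωB97M-V/def2-TZVP and 83.9 kcal/mol at M06-2X/def2-TZVP. Concerning this height, the blind forecast of 72.0 kcal/mol for the barrier in electronic energy above the minimum at the reactant end of the path at M06-2X/def2-TZVP//B3LYP-D3(BJ)/def2-SVP in the gas phase was 11.9 kcal/mol too low.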